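Study notes, this step, from the drawing. On the left stands `C/[N:4]=[C:3](\c1cccnc1)[O:9][C:7](C)=O`, an isoimide: N4 carries a methyl group and a double bond to C3, C3 carries a pyridine ring, attached through a carbon one atom away from the ring nitrogen, and O9 ties C3 to an acetyl group whose carbonyl carbon is C7. On the right stands `C[N:4]([C:3](c1cccnc1)=[O:9])[C:7](C)=O`, an imide in which N4 bears the methyl group, the pyridine carbonyl at C3 and the acetyl group at C7. As drawn, from left to right, this step is a Mumm rearrangement. Both sides are single neutral molecules with the same atoms, isomers of each other. N4-C7 is the new bond on the product side. N4 has two neighbours on the left and three on the right, and it has no hydrogen on either side. O9-C7 breaks, which leaves O9 attached to C3 alone. C3-O9 rises to a double bond, the carbonyl of the product. C3-N4 drops to a single bond. For both reaction energies the reactant side's energy is taken off the product side's: a difference between the reactant and the product, each at its lowest located minimum; throughout this class one molecule becomes another; geometries, harmonic frequencies and energies are all computed at B3LYP-D3(BJ)/def2-SVP in the gas phase; 298.15 K, every species an ideal gas at 1 atm. This step's reaction energy: -18.8 kcal/mol in electronic energy, -16.7 kcal/mol in free energy; the correction is +2.1 kcal/mol. The entropy term alone comes to +1.3 kcal/mol: as many molecules leave as entered, and what changes is mostly vibration; the rest of the correction, +0.8 kcal/mol, is zero-point energy and thermal enthalpy. Class aside, over 14,077 computed steps in which one molecule becomes another, none larger than 26 non-hydrogen atoms, the correction has a median of 0.0 kcal/mol, and four in five lie between -1.7 kcal/mol and +2.8 kcal/mol; so a step of no known class is estimated by its electronic reaction energy unchanged, with 2.8 kcal/mol as the margin. The 147 steps counted for this class have their median correction at +1.7 kcal/mol, and four in five of the corrections lie between +1.0 kcal/mol and +2.3 kcal/mol; the step told here stands inside that range. To estimate the reaction energy in free energy of a further step of this class, add 1.7 kcal/mol to its electronic reaction energy and allow 0.7 kcal/mol, that range's farthest reach from its median; neither margin says how accurate a reaction energy is at this level: each measures the spread of the correction. Worked on this step, the rule by the count of molecules keeps -18.8 kcal/mol; computed: -16.7 kcal/mol; 2.1 kcal/mol apart, inside the count's margin of 2.8 kcal/mol. The class's rule, worked likewise: -18.8 kcal/mol plus 1.7 kcal/mol gives -17.1 kcal/mol, 0.4 kcal/mol from the computed -16.7 kcal/mol, inside the class's margin of 0.7 kcal/mol; on this step the class's rule is the closer of the two.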